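The drawn structures come first: `N#C[C:8]#[N+:9][N-:1]c1ccccc1.CN(C)[C:4]#[N:3]>>CN(C)[c:4]1[n:1](-c2ccccc2)[n:9][c:8](C#N)[n:3]1`. Partner A is `N#C[C:8]#[N+:9][N-:1]c1ccccc1`, which bears N1, C8 and N9, and partner B is `CN(C)[C:4]#[N:3]`, which bears N3 and C4. In partner A, a cyano group stands on C8 and a phenyl ring on N1, with N9 between these two atoms. N9 bears a formal positive charge and N1 a formal negative one. In partner B, a dimethylamino group stands on C4, and N3 carries no further group.

The step drawn here, read from left to right, is a 1,3-dipolar cycloaddition of a nitrile imine to a cyano group.

Two bonds form, C8-N3 and N1-C4. In the product, C4 keeps the dimethylamino group, N1 the phenyl ring and C8 the cyano group. The product carries a five-membered ring. For what comes, the charges are IAO charges and the bond orders are of Wiberg's kind, in the IAO basis. Do the two new bonds form at one pace, and which partner gives up electrons on the way?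

How long are the new bonds at the saddle point? The optimised structure has 2.01 Å for C8-N3 and 2.80 Å for N1-C4 at the transition state. The path closes with C8-N3 at 1.36 Å at the product end of the path and N1-C4 at 1.38 Å.

How far has each bond come? C8-N3 stands at 24% of its change in bond order at the transition state, and N1-C4 stands at 5% of its change in bond order. Along the path N1-C4 lags behind C8-N3. Is there a minimum on the way? The path runs in two stages through a single transition state, with no minimum between them.

What of C8-N9 and N3-C4, each drawn triple in its partner? The calculation has a C8-N9 bond order of 1.93 at the transition state and an N3-C4 bond order of 2.54.

Where between reactant and product does the saddle point lie? The two forming bonds have made 14% of their change in bond order on average; the saddle point is early.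

Which partner gives up electrons? The frontier orbitals offer a first look: the gap from the HOMO of partner A to the LUMO of partner B at B3LYP-D3(BJ)/def2-SVP, 7.2 eV, is larger than the gap from the HOMO of partner B to the LUMO of partner A at B3LYP-D3(BJ)/def2-SVP, 4.1 eV. At the saddle point itself, partner B has given up 0.20 e of charge at the transition state, and partner A has taken up 0.20 e of charge at the transition state.

How high is the climb? Unless the sentence names something else, read every energy as free energy (low modes after Grimme, 1 atm) at B3LYP-D3(BJ)/def2-SVP in the gas phase and every barrier as measured from the separated molecules. The calculation gives a barrier of 12.6 kcal/mol at B3LYP-D3(BJ)/def2-SVP in the gas phase, in free energy (low modes after Grimme, 1 atm), above the separated molecules.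

Where does the step end? It closes with a -61.3 kcal/mol reaction energy at B3LYP-D3(BJ)/def2-SVP in the gas phase, in free energy (low modes after Grimme, 1 atm), between the separate, relaxed molecules of the two sides.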